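`c1ccc(O[C:9](=[CH2:3])[CH2:8][S:6][C:5]#[N:1])cc1>>c1ccc(O[C:9]([CH2:3][N:1]=[C:5]=[S:6])=[CH2:8])cc1`

`COC(=O)C[C:9](=[CH2:3])[CH2:8][S:6][C:5]#[N:1]>>COC(=O)C[C:9]([CH2:3][N:1]=[C:5]=[S:6])=[CH2:8]`

Taken from left to right as drawn, each of the two reactions is a [3,3]-sigmatropic rearrangement of an allylic cyanate or thiocyanate to an isocyanate or isothiocyanate.

The phenoxy member and the (methoxycarbonyl)methyl member share the same reacting atoms and the same changes among them. On the left-hand side of each, C9 carries a double bond to the methylene carbon C3 and a single bond to the methylene carbon C8. C8 is bonded to S6, and S6 to C5 of a thiocyanate group, in which C5 has a triple bond to N1. On the right-hand side of each, an isothiocyanate group stands on C3, and C8 is the methylene end of a double bond to C9. N1-C3 is a new bond, and S6-C8 is lost. C8-C9 rises to a double bond, and C9-C3 drops to a single bond. C5-S6 rises to a double bond, and N1-C5 drops from a triple to a double bond. The one group that is changed stands on C9 on both sides, and C9 is an atom whose bonds change. In the phenoxy member, this group is joined to C9 through its oxygen. In the (methoxycarbonyl)methyl member, it is joined to C9 through its methylene carbon, and its ester group stands further off.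

Right-hand side less left-hand side, taken between the reactant and the product, each at its lowest located minimum: that is either member's reaction energy; reaction energies are ranked with their signs, the more negative being the lower, and not ranked at 1.0 kcal/mol or less apart; the reaction energies compared come from the single level B3LYP-D3(BJ)/def2-SVP, for the gas phase; the four numbers rest on the structures optimised at B3LYP-D3(BJ)/def2-SVP, on which the harmonic frequencies are computed at the same level; free energy is meant at 298.15 K, with each molecule as an ideal gas at 1 atm.

For the reaction energy in electronic energy the calculation returns -12.0 kcal/mol for the phenoxy member and -11.7 kcal/mol for the (methoxycarbonyl)methyl member: too close to call, the difference being 0.3 kcal/mol.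

In free energy, -11.4 kcal/mol is computed as the reaction energy of the phenoxy member, -9.9 kcal/mol as that of the (methoxycarbonyl)methyl member; the two differ by 1.5 kcal/mol, with the phenoxy member the lower.

Subtracting the phenoxy member's reaction energy from the (methoxycarbonyl)methyl member's gives the energy of a formal exchange: the (methoxycarbonyl)methyl member's reaction forwards, the phenoxy member's backwards.

The step from electronic energy to free energy changes the reaction energy of the phenoxy member by +0.6 kcal/mol and that of the (methoxycarbonyl)methyl member by +1.8 kcal/mol; the difference between the two changes by 1.2 kcal/mol, from +0.3 kcal/mol to +1.5 kcal/mol.

For 205 counted pairs from 147 reactions of the class, by size, reaction energies shift by 0.6 kcal/mol in the median and differences change by 0.7 kcal/mol; eight in ten differences change by no more than 1.3 kcal/mol; 151 pairs can be ranked in electronic energy, and in free energy the ranking is unchanged in 121, reversed in none and lost, as too close, in 30; this pair is one of the pairs counted for the class.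

If a further pair from the class is to be judged, estimate the difference in free energy by the one in electronic energy; eight times out of ten the two lie within 1.3 kcal/mol; the ranking is kept in 121 of 151 ranked pairs; for a single reaction energy the median shift, 0.6 kcal/mol, is not above the 0.7 kcal/mol by which a difference changes; what is measured is the change of the kind of energy, not the error of the harmonic treatment.

In this pair the difference changes by 1.2 kcal/mol, within the rule's 1.3 kcal/mol; and a ranking is possible in free energy (the phenoxy member lower) but not in electronic energy.

How often such an estimate holds was counted on some computed cases of the class; for further cases it may hold less often.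

On the same geometries the more reliable ωB97M-V/def2-TZVP gives electronic reaction energies of -4.1 kcal/mol for the phenoxy member and -4.0 kcal/mol for the (methoxycarbonyl)methyl member.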